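Student: How does the ring of `[H]/N=C1/N=CNCN1C` contract to `CN1CNC1N=C=N`, and where along the way do the bonds change?

Start with what the drawings show. The labelled reaction is `[H]/N=[C:7]1/[N:2]=[CH:4]NC[N:3]1C>>C[N:3]1CN[CH:4]1[N:2]=[C:7]=N`. The reactant is a ring of six atoms. N3 is a ring nitrogen that carries a methyl group and is bonded to C7 on one side and to a ring methylene on the other. C7 bears the imine group that points out of the ring, and its other ring neighbour is N2. N2 is drawn with a double bond to C4, and C4 carries one hydrogen and is linked to the ring amine nitrogen. In the product N3 sits in a ring of four atoms, and N2 and C7 hang outside it as part of a cumulated chain. Two bonds tell the story as drawn: N3-C4 forms and N3-C7 breaks. Alongside them C4-N2 drops to a single bond and C7-N2 rises to a double bond. The reacting atoms N3, C7, N2 and C4 make up a ring of four atoms at the transition state.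

What would one expect from these structures alone? The forecaster reasoned that the lone pair on N3 should swing toward C4 as the natural opening motion. It reasoned that N3, once tied to C4, would be overloaded with bonds, so that N2 should then push N3 off C7. The forecaster concluded that bond making would run ahead of bond breaking and that the path would behave as two stages over a single saddle. The forecaster judged the exchange of the conjugated six-membered ring for a small ring to be uphill, so the transition state should come late. It also expected a large distortion of the ring and a loss of conjugation at N3, and so a barrier that would be high.

Now follow the path. Two conventions are needed: barriers are counted from the minimum at the reactant end of the path; unless something else is named they are given in electronic energy, in the gas phase, at B3LYP-D3(BJ)/def2-SVP, and charges are IAO charges and bond orders are Wiberg bond orders in the IAO basis. Look at the two bonds to N3 near the start of the stretch: 3% into the stretch of the path in which the bonds change, the electronic energy at B3LYP-D3(BJ)/def2-SVP in the gas phase stands at 32.9 kcal/mol above the minimum at the reactant end of the path; N3-C4 is 2.27 Å long (bond order 0.01), N3-C7 is 1.46 Å long (0.95). Next comes the top of the path, where the calculation gives a 71.8 kcal/mol barrier in electronic energy above the minimum at the reactant end of the path at B3LYP-D3(BJ)/def2-SVP in the gas phase. Beside it stands a 66.8 kcal/mol barrier in electronic energy above the minimum at the reactant end of the path at ωB97M-V/def2-TZVP//B3LYP-D3(BJ)/def2-SVP in the gas phase. On the height: the blind forecast of 50.0 kcal/mol for the barrier in electronic energy above the minimum at the reactant end of the path at B3LYP-D3(BJ)/def2-SVP in the gas phase came out 21.8 kcal/mol too low.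

Where does that top lie among the bond changes? On the position: the blind forecast that the transition state would be late does not hold: judged by how far the bond changes have come, the transition state is central. Which of the two bonds to N3 is further along there? The calculation says that at the transition state, N3-C4 is further along than N3-C7. On the sequence: the blind forecast that N3-C4 would change before N3-C7 along the path holds: along the path N3-C4 changes before N3-C7. On the shape of the path: the forecast that the path would run in two stages does not hold: the path runs in one stage.

Finally, look at the same two bonds at the product end of the stretch, where the small ring and the open chain can be read from the lengths: 97% into the stretch of the path in which the bonds change, the electronic energy at B3LYP-D3(BJ)/def2-SVP in the gas phase stands at 58.0 kcal/mol above the minimum at the reactant end of the path; N3-C4 is 1.48 Å long (bond order 0.95), N3-C7 is 2.18 Å long (0.11).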